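What has to be made and broken in `C[S@@:1](=[O:4])[S:6][CH2:2]c1ccccc1F>>C[S:1][OH:4].Fc1ccccc1[CH:2]=[S:6]`?

H2-O4 has to form, while H2-C2 and S6-S1 have to break. The step drawn here, read from left to right, is a syn elimination of a thiosulfinate over five centres, giving a thiocarbonyl compound and a sulfenic acid.

Take the left side first. The single reactant is `C[S@@:1](=[O:4])[S:6][CH2:2]c1ccccc1F`. Its S1 carries a methyl group, a double bond to O4 and a single bond to S6, and it is drawn with a defined configuration. S6 is the other sulfur, joined by single bonds to S1 and C2. C2 is a methylene carbon: it holds H2, one further hydrogen and a benzene ring, and that ring bears fluorine on the carbon adjacent to the one attached to C2.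

Two molecules stand on the right side. The sulfenic acid `C[S:1][OH:4]` has S1 bonded to the methyl group and to O4, and H2 passes from C2 to O4. S1-O4 drops to a single bond. The thiocarbonyl compound `Fc1ccccc1[CH:2]=[S:6]` has C2 bonded to one hydrogen, the fluorinated ring and S6. C2-S6 rises to a double bond. At the transition state, S1, O4, H2, C2 and S6 form a ring of five atoms.

Electronic energies in the gas phase are used throughout; by reaction energy is meant the difference between the separate, relaxed molecules of the two sides; the geometries come from B3LYP-D3(BJ)/def2-SVP and stay the same at both levels. From B3LYP/def2-SVP to B3LYP-D3(BJ)/def2-SVP this step's reaction energy goes from 5.0 kcal/mol to 12.4 kcal/mol; that is a shift of +7.4 kcal/mol. Over 83 counted steps of this class, the median shift is +7.3 kcal/mol and eight of ten fall between +6.1 kcal/mol and +8.6 kcal/mol; among those counted, this step lies inside that span. On a further step of the class, the reaction energy at B3LYP-D3(BJ)/def2-SVP is estimated as the one at B3LYP/def2-SVP plus 7.3 kcal/mol, give or take 1.3 kcal/mol, that span's farthest reach from its median; what the margin covers is the shift's spread among the counted steps, not the error of either level. Applied to this step, the rule turns 5.0 kcal/mol into 12.3 kcal/mol (plus 7.3 kcal/mol); the calculation at B3LYP-D3(BJ)/def2-SVP has 12.4 kcal/mol, a gap of 0.1 kcal/mol, inside the margin. The def2-SVP basis is too small for the bonds of oxidised sulfur. This step's reaction energy is better taken from ωB97M-V/def2-TZVP, which on the same geometries gives +19.7 kcal/mol.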